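The bonds to make and the bonds to change can all be read from `CCC[C:4](=[CH2:7])[N-:2][N+:9]#[C:6]c1ccccc1>>CCC[C:4]1=[N:2][N:9]=[C:6](c2ccccc2)[CH2:7]1`. The step drawn here, read from left to right, is a 1,5-electrocyclisation of an N-vinyl nitrile imine.

The left side is an open chain whose one ring is the phenyl ring. C4 carries the propyl group, stands in a double bond to the methylene carbon C7, and is joined by a single bond to N2. N2 bears the formal negative charge and is joined by a single bond to N9, which bears the formal positive charge. N9 is tied to C6 by a triple bond, and C6 carries the phenyl group. Read along the chain, C7, C4, N2, N9 and C6 make an unbranched run of five atoms. C7 and C6 are its two ends, and they share no bond in the reactant.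

One new bond is needed: C6-C7 forms, and it joins those two ends. No bond breaks outright on the drawing. The other changes are changes of bond order. N2-C4 rises to a double bond. C4-C7 drops to a single bond. C6-N9 drops to a double bond. N2-N9 is drawn as a single bond on both sides of the arrow, while the formal charges on N2 and N9 are gone on the right. C7 bears two hydrogens on both sides, and no bond of the propyl group or of the phenyl group stands among the changes.

The product `CCC[C:4]1=[N:2][N:9]=[C:6](c2ccccc2)[CH2:7]1` is a neutral molecule with a new five-membered ring, and the two nitrogens sit next to each other in that ring. In it C4 bears the propyl group, C6 bears the phenyl group, and C7 is a methylene carbon between them.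

Counted from the reactant at its lowest located minimum; in this class one molecule passes through the saddle point; all at B3LYP-D3(BJ)/def2-SVP, geometries and harmonic frequencies too, as an ideal gas at 298.15 K and 1 atm. Added here are the changes in zero-point energy and thermal enthalpy and the entropy term, which is minus the temperature times the change in entropy. The barrier goes from 17.0 kcal/mol in electronic energy to 17.9 kcal/mol in free energy: by +0.9 kcal/mol. The entropy term alone comes to +2.2 kcal/mol: a single molecule keeps its translation and nearly all its rotation on the way to the saddle point. 99 reactions of the class are counted: their median correction is +0.7 kcal/mol, and four of five run from -0.1 kcal/mol to +1.2 kcal/mol; here it lies inside that range. A margin of 0.8 kcal/mol around the electronic barrier plus 0.7 kcal/mol took in at least four in five of these reactions: keep it for a further reaction. Here: 17.7 kcal/mol by the sum, 17.9 kcal/mol by the calculation: 0.2 kcal/mol apart, inside the margin.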